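The question is which bonds change in the step `C[CH:6](O[C:1](=O)[OH:4])[CH:8]=O>>C[CH:6]1O[C:1]1=O.O=[CH:8][OH:4]`, and what its barrier comes to. In this step a carbon-carbon bond forms, a carbon-oxygen bond forms, a carbon-carbon bond breaks and a carbon-oxygen bond breaks; the steps of its class, steps that start from one molecule, taken from two public data sets and computed anew, all share this pattern of bonds between the same elements. The class takes in which changing bonds share an atom and leaves out all else in a structure; in size the members go up to 10 non-hydrogen atoms.

In the reactant, C6 carries a methyl group, a hydrogen, the formyl carbon C8 and an ester oxygen. That ester oxygen links C6 to C1. C1 is the central carbon of a monoester of carbonic acid: it bears a doubly bonded oxygen, the ester oxygen and the hydroxyl oxygen O4. C8 is an aldehyde carbon, with one hydrogen and one doubly bonded oxygen. The molecule as drawn has no ring and no formal charge, and C6 and C1 share no direct bond.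

Two bonds break: C6-C8 breaks, which parts the formyl carbon from C6, and C1-O4 breaks, which takes the hydroxyl group off C1. Two bonds form: C6-C1 forms between the two atoms that the ester oxygen bridges, and C8-O4 forms, which places the hydroxyl group on the formyl carbon. At the saddle point the reacting atoms C1, O4, C8 and C6 form a ring of four atoms.

The product `C[CH:6]1O[C:1]1=O` is a lactone with a ring of three atoms, C6, the ring oxygen and C1, in which C6 now bears C1 in place of C8. The other product, `O=[CH:8][OH:4]`, is formic acid, with the hydroxyl group O4 on C8.

B3LYP-D3(BJ)/def2-SVP for energies, geometries and harmonic frequencies alike, an ideal gas at 298.15 K and 1 atm; in this class one molecule passes through the saddle point, and barriers count from the minimum at the reactant end of the path. A free energy of activation holds more than the electronic barrier: the changes in zero-point energy and thermal enthalpy, and the entropy change times minus the temperature. In free energy the barrier of this step reads 92.1 kcal/mol, in electronic energy 94.1 kcal/mol: they differ by the correction, -2.0 kcal/mol. 92 steps of the class are counted: their median correction is -4.9 kcal/mol, and four of five run from -6.5 kcal/mol to -2.4 kcal/mol; this step's correction lies over that range. To estimate a further step of this class, take 4.9 kcal/mol off its electronic barrier and expect to be within 2.5 kcal/mol, as for at least four in five counted steps. Tried on this step: 94.1 kcal/mol with 4.9 kcal/mol taken off comes to 89.2 kcal/mol; the calculation gives 92.1 kcal/mol: 2.9 kcal/mol off, outside the margin.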